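Which bonds have to be made and broken in `Clc1ccccc1[C:5]1(c2ccccc2Cl)[N:3]=[N:7][CH2:4][S:2]1>>Clc1ccccc1[C-:5](c1ccccc1Cl)[S+:2]=[CH2:4].[N:3]#[N:7]`? C4-N7 and N3-C5 break, and no bond is drawn between atoms that were apart in the reactant. Two product molecules come from one reactant.

The step drawn here, read from left to right, is a loss of dinitrogen from a 2,5-dihydro-1,3,4-thiadiazole to a reactive thiocarbonyl ylide, which goes on to a thiirane in the Barton-Kellogg olefination.

What is the starting molecule? `Clc1ccccc1[C:5]1(c2ccccc2Cl)[N:3]=[N:7][CH2:4][S:2]1` is a five-membered ring with its atoms in the order C5, N3, N7, C4, S2, closed by the bond from S2 to C5. The sulfur, S2, forms one link between the two ring carbons. The two nitrogens, N3 and N7, are joined by a double bond and form the other link.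

What sits at the reacting carbons? C5 bears two chlorophenyl groups beside its ring bonds to N3 and S2, each group with its chlorine on the ring carbon next to the one bonded to C5. C4 is a methylene end with two hydrogens, bonded to N7 and S2.

What do the two breaks produce? N3 and N7 leave as `[N:3]#[N:7]`, in which N7-N3 is a triple bond. The remainder, `Clc1ccccc1[C-:5](c1ccccc1Cl)[S+:2]=[CH2:4]`, is an open chain of C5, S2 and C4. In it, C4-S2 rises to a double bond, S2 bears a formal positive charge and C5 bears a formal negative charge.

Electronic energies in the gas phase, barriers from the reactant at its lowest located minimum; both levels on geometries from B3LYP-D3(BJ)/def2-SVP.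

The barrier of this step: 19.9 kcal/mol at B3LYP-D3(BJ)/def2-SVP; 24.8 kcal/mol at ωB97M-V/def2-TZVP; the move, +4.9 kcal/mol.

The median move among 36 steps of its class computed alike is +4.7 kcal/mol; between +2.7 kcal/mol and +5.6 kcal/mol fall eight of ten moves: this step lies inside that span.

On a next step computed alike the B3LYP-D3(BJ)/def2-SVP barrier and the class's median together estimate the barrier that ωB97M-V/def2-TZVP would give, allowance 2.0 kcal/mol: among the steps counted the allowance covered eight of ten or more.

Taken as it is, this step's barrier at B3LYP-D3(BJ)/def2-SVP misses the one at ωB97M-V/def2-TZVP by 4.9 kcal/mol; adding the median gives 24.6 kcal/mol and leaves 0.2 kcal/mol: within the allowance.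

This step belongs to the 36 steps counted.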